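Seeing the structures, the forecaster thought of a skeletal rearrangement in which several bonds must change in a single event. What can be read off the drawing itself? The reactant is `[H]/[N:8]=[C:2](/N)N[C:3](=O)[O:9]C`, and the product is `C[O:9][NH:8][C@@:2]1(N)N[C:3]1=O`. C3-C2 forms. That closes a ring of three atoms made of C2, the bridging nitrogen and C3. O9-N8 forms as well, and C3-O9 breaks, so the methoxy oxygen passes from the carbonyl carbon to the imine nitrogen. The reacting atoms C2, C3, O9 and N8 make up a ring of four atoms at the transition state.

How did the forecaster get from there to an energy? The forecaster reasoned that the product side would be costly throughout. It reasoned that a small ring with a carbonyl group inside it should be poor in energy, and that a weak nitrogen-oxygen bond would replace a strong carbon-oxygen bond. The forecaster pictured the reactant as a conjugated system whose conjugation would have to be given up. The step was therefore expected to run strongly uphill. The forecaster concluded that the transition state of such a step should look like the product. With no catalyst to help, the forecaster expected a barrier above what pericyclic reactions usually need. For the geometry, the forecaster expected the breaking carbon-oxygen bond to be strongly stretched, and it reasoned that the forming oxygen-nitrogen contact should be the shorter of the two.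

What must be known first? The distances around the migrating oxygen. For the breaking bond the calculation gives C3-O9 at 1.35 Å at the reactant end of the path, and then C3-O9 at 1.96 Å at the transition state. On this length: the forecast of 2.05 Å for C3-O9 came out 0.09 Å too long, which counts as a hit. The other side of the oxygen comes next. Here the calculation gives O9-N8 at 1.89 Å, against O9-N8 at 1.42 Å at the product end of the path. On this length: the blind forecast of 1.85 Å for O9-N8 at the transition state came out 0.04 Å too short, which counts as a hit. The ring-closing contact completes the geometry, and the calculation places C3-C2 at 1.63 Å and C3-C2 at 1.49 Å at the product end of the path.

Distances alone do not say how much bonding has changed hands. A definition is needed for that question: bond orders are Wiberg bond orders in the IAO basis and charges are IAO charges, at B3LYP-D3(BJ)/def2-SVP. By that measure, C3-C2 has made 66% of its change in bond order at the transition state, and C3-O9 has made 66% of its change in bond order. For the third bond, O9-N8 has made 52% of its change in bond order. The calculation also finds that on average the three forming and breaking bonds stand at 62% of their change in bond order. Is there any pause along the way? According to the calculation, the path runs in one stage. Where on the path does the saddle point then stand? On its position: the blind forecast that the transition state would be late holds: this is a late transition state.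

What remains is the height of the climb and the cost of the product. A convention has to be fixed for these: what follows is electronic energy at ωB97M-V/def2-TZVP on geometries from B3LYP-D3(BJ)/def2-SVP in the gas phase wherever nothing else is named, with each barrier counted from the minimum at the reactant end of the path. For the product the calculation gives a reaction energy of 92.9 kcal/mol in electronic energy between the minima at the two ends of the path at ωB97M-V/def2-TZVP//B3LYP-D3(BJ)/def2-SVP in the gas phase. How much does the height depend on the functional used? One alternative gives a barrier in electronic energy above the minimum at the reactant end of the path at B3LYP-D3(BJ)/def2-SVP in the gas phase that comes to 131.9 kcal/mol. Another gives a barrier in electronic energy above the minimum at the reactant end of the path at M06-2X/def2-TZVP//B3LYP-D3(BJ)/def2-SVP in the gas phase that comes to 141.9 kcal/mol. The reference calculation gives a barrier in electronic energy above the minimum at the reactant end of the path at ωB97M-V/def2-TZVP//B3LYP-D3(BJ)/def2-SVP in the gas phase that comes to 137.5 kcal/mol. On the barrier: the blind forecast of 68.0 kcal/mol for the barrier in electronic energy above the minimum at the reactant end of the path at ωB97M-V/def2-TZVP//B3LYP-D3(BJ)/def2-SVP in the gas phase came out 69.5 kcal/mol too low.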